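Let us start with what the drawing gives us. In `CC[C:5]([CH:8]=[CH2:6])=[CH2:2]` the ethyl group stands on C5, the inner carbon joined to the methylene end C2 and to C8, and C8 in turn carries the other methylene end, C6. In `N#C/[CH:4]=[CH:1]/Cl` each alkene carbon bears one group: the cyano group is on C4, the chlorine is on C1, and the two are drawn trans across C1-C4. The reacting ends of the first molecule are C2 and C6, and they have to reach C1 and C4.

Two bonds form on every path, and there are two ways of pairing the atoms. One way makes C6-C1 and C2-C4; these are the meta paths, written out in `CC[C:5]([CH:8]=[CH2:6])=[CH2:2].N#C/[CH:4]=[CH:1]/Cl>>CC[C:5]1=[CH:8][CH2:6][C@H:1](Cl)[C@@H:4](C#N)[CH2:2]1`. The other way makes C6-C4 and C2-C1; these are the para paths, written out in `CC[C:5]([CH:8]=[CH2:6])=[CH2:2].N#C/[CH:4]=[CH:1]/Cl>>CC[C:5]1=[CH:8][CH2:6][C@@H:4](C#N)[C@H:1](Cl)[CH2:2]1`. On all of them the reacting atoms form a ring of six atoms at the transition state. Around that ring, C8-C5 rises to a double bond, C6-C8 drops to a single bond, C5-C2 drops to a single bond and C1-C4 drops to a single bond. Each pairing goes by two names, endo and exo, and we have four paths to keep on the board: endo meta, exo para, endo para and exo meta. The two meta paths are drawn to the same product, `CCC1=CC[C@H](Cl)[C@@H](C#N)C1`, the endo para path to `CCC1=CC[C@H](C#N)[C@@H](Cl)C1` and the exo para path to `CCC1=CC[C@@H](C#N)[C@H](Cl)C1`. These para drawings are mirror images, and the hand drawn is arbitrary: each path gives both enantiomers of its product.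

What would one guess from these structures alone? The forecaster reasoned that the ethyl group would act as a weak donor and concentrate the occupied frontier orbital of the diene on C2. It reasoned that the cyano group would pull the density of the empty orbital onto C1. It judged that the chlorine would be too weak a donor to overturn this. The forecaster expected that the best overlap would pair C2 with C1 and C6 with C4, and that the meta pairing should cost more. It expected that a cyano group placed endo would bring some stabilization. The forecaster judged that this endo effect would be smaller than the regiochemical one, and that it would separate the two members of each pairing without mixing the pairings.

What follows is electronic energy at ωB97M-V/def2-TZVP on geometries from B3LYP-D3(BJ)/def2-SVP in the gas phase wherever nothing else is named, with each barrier counted from the separated molecules. On the four barriers, the blind forecast that the barriers would rise in the order the endo para path, the exo para path, the endo meta path and the exo meta path stays open: the calculation does not settle it: in rising order of the barrier in electronic energy above the separated molecules at ωB97M-V/def2-TZVP//B3LYP-D3(BJ)/def2-SVP in the gas phase: the exo para path, 19.0 kcal/mol, and the endo para path, 19.2 kcal/mol, and the endo meta path, 19.4 kcal/mol, and the exo meta path, 19.7 kcal/mol, about the same.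

Looking at the two para paths, the barrier in electronic energy above the separated molecules at ωB97M-V/def2-TZVP//B3LYP-D3(BJ)/def2-SVP in the gas phase of the endo para path and that of the exo para path lie 0.2 kcal/mol apart, which counts as about the same. The exo para path and the endo para path lie too close to name a winner. Across the two pairings, the barrier in electronic energy above the separated molecules at ωB97M-V/def2-TZVP//B3LYP-D3(BJ)/def2-SVP in the gas phase of the exo para path and that of the endo meta path lie 0.4 kcal/mol apart, which counts as about the same. For the four paths at once, the calculation arrives at a range of 0.7 kcal/mol between the lowest and the highest value of the barrier in electronic energy above the separated molecules at ωB97M-V/def2-TZVP//B3LYP-D3(BJ)/def2-SVP in the gas phase in the series.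

Now we turn to the transition states themselves. By bond order is meant the Wiberg bond order in the IAO basis, by charge the IAO charge, at B3LYP-D3(BJ)/def2-SVP. How far have the two new bonds come? On average the two forming bonds stand at 35% of their change in bond order at the transition state of the endo meta path, and on average the two forming bonds stand at 35% of their change in bond order at the transition state of the exo para path. Likewise, on average the two forming bonds stand at 34% of their change in bond order at the transition state of the endo para path, and on average the two forming bonds stand at 34% of their change in bond order at the transition state of the exo meta path. The transition state is early in all four paths. How evenly do the two new bonds share that progress? In rising order of the synchronicity at the transition state: the exo para path, 0.81, and the endo para path, 0.85, and the exo meta path, 0.85, about the same; the endo meta path, 0.91.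

What about the two carbons that carry the chlorine and the cyano group? We start with a charge of -0.13 e on C1 at the transition state of the endo meta path and a charge of -0.19 e on C4. Beside these stand a charge of -0.11 e on C1 at the transition state of the exo meta path and a charge of -0.21 e on C4. The para pairing brings a charge of -0.10 e on C1 at the transition state of the exo para path and a charge of -0.22 e on C4. Next come a charge of -0.12 e on C1 at the transition state of the endo para path and a charge of -0.21 e on C4. The methylene ends of the other molecule carry a charge of -0.25 e on C6 at the transition state of the endo meta path and a charge of -0.25 e on C2. Across the fork we read a charge of -0.24 e on C6 at the transition state of the exo para path and a charge of -0.26 e on C2.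

And the products, once the ring is closed? In rising order of the reaction energy in electronic energy between the separate, relaxed molecules of the two sides at ωB97M-V/def2-TZVP//B3LYP-D3(BJ)/def2-SVP in the gas phase: the endo para path, -50.6 kcal/mol, and the exo para path, -50.5 kcal/mol, and the endo meta path, -50.4 kcal/mol, and the exo meta path, -50.4 kcal/mol, about the same. The small gap between the mirror-image para products can only come from the conformers computed.

One further look at the barriers remains, on the level that supplied the geometries. We begin with a 12.9 kcal/mol barrier in electronic energy above the separated molecules at B3LYP-D3(BJ)/def2-SVP in the gas phase on the endo meta path. Beside it we set a 12.3 kcal/mol barrier in electronic energy above the separated molecules at B3LYP-D3(BJ)/def2-SVP in the gas phase on the exo para path. Then comes a 12.1 kcal/mol barrier in electronic energy above the separated molecules at B3LYP-D3(BJ)/def2-SVP in the gas phase on the endo para path. The board closes with a 12.5 kcal/mol barrier in electronic energy above the separated molecules at B3LYP-D3(BJ)/def2-SVP in the gas phase on the exo meta path.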